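`C=[CH:1][C:7](N)=O.N[CH:3]=[O:2]`

The ring in which the bonds change has four atoms at the saddle point, C1, C3, O2 and C7, and it belongs to this reaction: `C=[CH:1][C:7](N)=O.N[CH:3]=[O:2]>>C=[CH:1][CH:3](N)[O:2][C:7](N)=O`. A class here gathers steps in which the same bonds change; in this step a carbon-carbon bond forms, a carbon-oxygen bond forms, a carbon-carbon bond breaks and a carbon-oxygen double bond becomes a single bond; its fellow members are steps that start from two molecules, from a public data set, recomputed here. The sorting looks at the changing bonds and at which of them share an atom, at nothing beyond in the molecules; the members hold up to 10 non-hydrogen atoms.

One molecule is acrylamide, `C=[CH:1][C:7](N)=O`. A terminal methylene group is joined by a double bond to C1, which carries one hydrogen and is bonded to the amide carbon C7. C7 carries a doubly bonded oxygen and an amino group. The other molecule is formamide, `N[CH:3]=[O:2]`. Its carbon C3 carries one hydrogen and an amino group and is doubly bonded to O2, which has no other bond to a heavy atom. C1-C3 forms and joins the vinyl carbon of acrylamide to the carbon of formamide. C7-O2 forms and joins the amide carbon of acrylamide to the oxygen of formamide. C7-C1 breaks, and this parts the amide carbon from the vinyl carbon. C3-O2 drops to a single bond. The product, `C=[CH:1][CH:3](N)[O:2][C:7](N)=O`, is a carbamate. In it C1 bears C3 in place of C7, C3 bears a hydrogen, an amino group, C1 and O2, and O2 links C3 to C7, which bears an amino group and a doubly bonded oxygen.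

Measured from the separated molecules, the two barriers share one level, B3LYP-D3(BJ)/def2-SVP, which also gave geometries and harmonic frequencies; each gas counts as ideal, 1 atm, 298.15 K; in this class two molecules meet at the saddle point. To the electronic barrier are added the changes in zero-point energy and thermal enthalpy and the entropy term, which is minus the temperature times the change in entropy. The electronic barrier of this step, 74.1 kcal/mol, becomes 87.6 kcal/mol in free energy: the correction amounts to +13.5 kcal/mol. Taken alone the entropy term amounts to +14.2 kcal/mol; joining two freely moving molecules into one unit at the saddle point trades translation and rotation for vibration. +13.2 kcal/mol is the median correction over 72 of the class's steps, and +11.1 kcal/mol to +15.2 kcal/mol holds four in five of them; the step told here lies inside that range. A margin of 2.1 kcal/mol around the electronic barrier plus 13.2 kcal/mol took in at least four in five of these steps: keep it for a further step. The rule's answer for this step is 87.3 kcal/mol, the calculated barrier 87.6 kcal/mol; they part by 0.3 kcal/mol: inside the margin.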